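Look at what sits on the reacting atoms in `C/[CH:4]=[CH:9]\[CH:1]=[O:2].CO[C:5](C)=[CH2:7]>>CO[C@:5]1(C)[O:2][CH:1]=[CH:9][C@H:4](C)[CH2:7]1`. C4 carries a methyl group and is doubly bonded to C9. C9 is joined to C1, the aldehyde carbon, and C1 is doubly bonded to O2. On the other molecule, C5 carries a methoxy group and a methyl group, and C7 is a bare methylene end. Reading across the arrow, we see C4-C7 and O2-C5 form, and a six-membered ring closes. C9-C1 rises to a double bond, while C4-C9, C1-O2 and C7-C5 each drop to a single bond. C5 ends up bearing two oxygens.

The step drawn here, read from left to right, is a hetero-Diels-Alder reaction of a heterodiene with an alkene.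

The forecaster reasoned that the carbonyl oxygen would pull density out of the unsaturated aldehyde and that the methoxy group on C5 would push density onto C7. It expected C7 to attack C4 with O2 closing onto C5 afterwards, and it reasoned that this uneven passage should lower the barrier. The forecaster reasoned that trading two pi bonds for two sigma bonds would be strongly stabilizing and that a ring carbon bearing two oxygens should add to this.

To get a height for the saddle point, we fix our terms: here the level is ωB97M-V/def2-TZVP//B3LYP-D3(BJ)/def2-SVP in the gas phase, energies are told in electronic energy and a barrier is measured from the separated molecules, save where something else is named. The calculation gives a 21.0 kcal/mol barrier in electronic energy above the separated molecules at ωB97M-V/def2-TZVP//B3LYP-D3(BJ)/def2-SVP in the gas phase. On the height of the climb, the blind forecast of 17.0 kcal/mol for the barrier in electronic energy above the separated molecules at ωB97M-V/def2-TZVP//B3LYP-D3(BJ)/def2-SVP in the gas phase lies 4.0 kcal/mol under the calculated value.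

Now we walk up the ladder of energies, one rung at a time, from that bare electronic value. The first rung is a 22.9 kcal/mol barrier in electronic energy with zero-point energy above the separated molecules at ωB97M-V/def2-TZVP//B3LYP-D3(BJ)/def2-SVP in the gas phase. Next we come to a 21.9 kcal/mol barrier in enthalpy above the separated molecules at ωB97M-V/def2-TZVP//B3LYP-D3(BJ)/def2-SVP in the gas phase.

The free energy of activation is the difference in Gibbs free energy between the saddle point and the starting molecules, the quantity that enters the rate of the step.

That brings us to a 36.3 kcal/mol barrier in free energy (harmonic, 1 atm) above the separated molecules at ωB97M-V/def2-TZVP//B3LYP-D3(BJ)/def2-SVP in the gas phase. The low modes come next, with a 36.7 kcal/mol barrier in free energy (low modes after Grimme, 1 atm) above the separated molecules at ωB97M-V/def2-TZVP//B3LYP-D3(BJ)/def2-SVP in the gas phase. The standard state is the final rung on our board, where we write a 34.4 kcal/mol barrier in free energy (harmonic, 1 M) above the separated molecules at ωB97M-V/def2-TZVP//B3LYP-D3(BJ)/def2-SVP in the gas phase and a 34.8 kcal/mol barrier in free energy (low modes after Grimme, 1 M) above the separated molecules at ωB97M-V/def2-TZVP//B3LYP-D3(BJ)/def2-SVP in the gas phase.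

Now we hold the same structures and swap the method: with the saddle point and the minima on both sides kept as optimised at B3LYP-D3(BJ)/def2-SVP, the barrier in electronic energy above the separated molecules in the gas phase comes to 14.6 kcal/mol at B3LYP-D3(BJ)/def2-SVP, 23.6 kcal/mol at B3LYP/6-31G(d), 17.4 kcal/mol at ωB97X-D/def2-SVP and 21.0 kcal/mol at ωB97M-V/def2-TZVP. Going from B3LYP-D3(BJ)/def2-SVP to B3LYP/6-31G(d)//B3LYP-D3(BJ)/def2-SVP, in electronic energy in the gas phase, raises the barrier, counted from the separated molecules, by 9.0 kcal/mol. Likewise, going from B3LYP-D3(BJ)/def2-SVP to ωB97X-D/def2-SVP//B3LYP-D3(BJ)/def2-SVP, in electronic energy in the gas phase, raises the barrier, counted from the separated molecules, by 2.8 kcal/mol.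

Where does the step lead? The path ends with a -32.2 kcal/mol reaction energy in electronic energy between the minima at the two ends of the path at ωB97M-V/def2-TZVP//B3LYP-D3(BJ)/def2-SVP in the gas phase. Beside it we write a -28.0 kcal/mol reaction energy in electronic energy between the minima at the two ends of the path at B3LYP-D3(BJ)/def2-SVP in the gas phase. Our final figure is a -33.0 kcal/mol reaction energy in electronic energy between the separate, relaxed molecules of the two sides at ωB97M-V/def2-TZVP//B3LYP-D3(BJ)/def2-SVP in the gas phase. The blind forecast of -26.0 kcal/mol for the reaction energy in electronic energy between the separate, relaxed molecules of the two sides at ωB97M-V/def2-TZVP//B3LYP-D3(BJ)/def2-SVP in the gas phase lies 7.0 kcal/mol over the calculated value.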